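`C/[CH:6]=[CH:1]/[CH:3]=[O:9]`

The bonds to be made and changed are C6-O9, C1-C6, C3-C1 and C3-O9, and all four stand in this drawing: `C/[CH:6]=[CH:1]/[CH:3]=[O:9]>>C[CH:6]1[O:9][CH:3]=[CH:1]1`. The class of this step gathers steps that start from one molecule, drawn from a public data set and recomputed alike, in each of which, as here, a carbon-oxygen bond forms, a carbon-carbon single bond becomes a double bond, a carbon-carbon double bond becomes a single bond and a carbon-oxygen double bond becomes a single bond. For the class it counts which bonds change and which of them share an atom, nothing else in the molecule; no member has more than 9 non-hydrogen atoms. The starting molecule is crotonaldehyde, an open chain of four carbons with an aldehyde at one end. Its oxygen, O9, is doubly bonded to C3, and C3 carries one hydrogen and is singly bonded to C1. C1 and C6 share the carbon-carbon double bond, each with one hydrogen, and the methyl group stands on C6, trans to C3 across that double bond. O9 has no bond to C6 in the reactant, and the new bond C6-O9 forms between them. C1-C6 drops to a single bond, C3-C1 rises to a double bond and C3-O9 drops to a single bond. At the saddle point the reacting atoms form a ring of four atoms. The product is a four-membered ring with one oxygen: O9 now bears two single bonds, to C3 and C6, and C6 is a ring carbon carrying the methyl group and one hydrogen, next to the ring double bond. Barriers from the minimum at the reactant end of the path, in electronic energy, in the gas phase, on geometries optimised at B3LYP-D3(BJ)/def2-SVP. 51.4 kcal/mol at B3LYP-D3(BJ)/def2-SVP, 49.8 kcal/mol at ωB97M-V/def2-TZVP: this step's barrier moves by -1.6 kcal/mol between the two. Among the 123 steps of its class computed alike the median move is -2.1 kcal/mol; between -4.3 kcal/mol and -0.6 kcal/mol lie eight of ten: this step lies inside that span. The class's median move, -2.1 kcal/mol, is smaller than the allowance, so it is the allowance that counts; for a next step computed alike expect the barrier at ωB97M-V/def2-TZVP within 2.2 kcal/mol of its barrier at B3LYP-D3(BJ)/def2-SVP plus the class's median: it held in eight of ten or more of these steps. This step's own two misses: 1.6 kcal/mol with nothing added, 0.5 kcal/mol with the median added (49.3 kcal/mol against 49.8 kcal/mol); the second is within the allowance. This step is itself among the 123 steps counted.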